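What stands at the reacting atoms before anything moves? The step as drawn is `Cc1ccc[n:7]c1.CC(C)[CH2:5][Br:3]>>Cc1ccc[n+:7]([CH2:5]C(C)C)c1.[Br-:3]`. N7 is a ring nitrogen with no group on it, both of its ring neighbours carry hydrogen, and the methyl group stands on the ring carbon next but one to N7. C5 is a methylene carbon that holds Br3 and is joined to a carbon bearing two methyl groups. Two bonds change: N7-C5 forms and C5-Br3 breaks. The right side shows a positively charged ring nitrogen and a bromide anion.

The step drawn here, read from left to right, is a Menshutkin-type alkylation of an azine at nitrogen by an alkyl halide.

What could be estimated from these structures alone? The forecaster reasoned that the methyl group would slightly raise the nucleophilicity of N7. The forecaster judged that a primary bromide would be a good substrate for backside attack. The forecaster argued that the two methyl groups beside C5 would obstruct that approach and raise the barrier. The forecaster thought that bromide would be a good leaving group and that this would keep the barrier from climbing too far. The forecaster concluded that the reaction energy between the separated molecules would be mildly downhill. The forecaster reasoned that ion solvation would roughly compensate the cost of charge separation and that the new nitrogen-carbon bond would be strong.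

What has to be fixed before any height means something? The kind of energy, the method and the zero all have to be named. Here, energies are given in electronic energy at ωB97M-V/def2-TZVP//B3LYP-D3(BJ)/ma-def2-SVP (with p functions on hydrogen) in a conductor-like polarizable continuum model of acetonitrile, unless something else is named, and a barrier is counted from the separated molecules; the geometries were optimised in that medium too. Counted that way, the calculation gives a 17.9 kcal/mol barrier in electronic energy above the separated molecules at ωB97M-V/def2-TZVP//B3LYP-D3(BJ)/ma-def2-SVP (with p functions on hydrogen) in a conductor-like polarizable continuum model of acetonitrile. The blind forecast of 24.0 kcal/mol for the barrier in electronic energy above the separated molecules at ωB97M-V/def2-TZVP//B3LYP-D3(BJ)/ma-def2-SVP (with p functions on hydrogen) in a conductor-like polarizable continuum model of acetonitrile came out 6.1 kcal/mol too high.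

But must the count begin with the molecules apart? The two partners can also sit together as a complex, and that minimum is a starting point of its own. From there the climb comes to a 22.2 kcal/mol barrier in electronic energy above the complex of the two partners at ωB97M-V/def2-TZVP//B3LYP-D3(BJ)/ma-def2-SVP (with p functions on hydrogen) in a conductor-like polarizable continuum model of acetonitrile.

How far apart do the two zeros lie? Counted from the complex of the two partners the barrier in electronic energy at B3LYP-D3(BJ)/ma-def2-SVP (with p functions on hydrogen) in a conductor-like polarizable continuum model of acetonitrile is 4.7 kcal/mol higher than counted from the separated molecules. One caution: in a basis of this size each partner borrows the other's basis functions once the two are close, which lowers the complex and the transition state by a few kcal/mol against the separated molecules (basis-set superposition).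

A sceptic has a further question. What happens to the height when the geometries stay fixed and only the method of the energy changes? In the calculation, with the saddle point and the minima on both sides kept as optimised at B3LYP-D3(BJ)/ma-def2-SVP (with p functions on hydrogen), the barrier in electronic energy above the separated molecules in a conductor-like polarizable continuum model of acetonitrile comes to 12.4 kcal/mol at B3LYP-D3(BJ)/ma-def2-SVP (with p functions on hydrogen), 13.4 kcal/mol at B3LYP-D3(BJ)/def2-TZVP, 18.7 kcal/mol at M06-2X/def2-TZVP, 18.0 kcal/mol at ωB97X-D/def2-TZVP and 17.9 kcal/mol at ωB97M-V/def2-TZVP.

That leaves the question of where the step leads. The path has a reaction energy of -21.0 kcal/mol in electronic energy between the minima at the two ends of the path at ωB97M-V/def2-TZVP//B3LYP-D3(BJ)/ma-def2-SVP (with p functions on hydrogen) in a conductor-like polarizable continuum model of acetonitrile. Its end points also carry a reaction energy of -25.2 kcal/mol in electronic energy between the minima at the two ends of the path at B3LYP-D3(BJ)/ma-def2-SVP (with p functions on hydrogen) in a conductor-like polarizable continuum model of acetonitrile. The two sides show a reaction energy of -20.0 kcal/mol in electronic energy between the separate, relaxed molecules of the two sides at ωB97M-V/def2-TZVP//B3LYP-D3(BJ)/ma-def2-SVP (with p functions on hydrogen) in a conductor-like polarizable continuum model of acetonitrile. The blind forecast of -8.0 kcal/mol for the reaction energy in electronic energy between the separate, relaxed molecules of the two sides at ωB97M-V/def2-TZVP//B3LYP-D3(BJ)/ma-def2-SVP (with p functions on hydrogen) in a conductor-like polarizable continuum model of acetonitrile came out 12.0 kcal/mol too high.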